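What barrier and what transition state belong to the step `O=C(c1cccc([C:6]#[N+:3][S-:8])c1)C(F)(F)F.C[CH:1]=[CH2:5]>>C[C@H:1]1[S:8][N:3]=[C:6](c2cccc(C(=O)C(F)(F)F)c2)[CH2:5]1`? The forecaster could see the structures, the bonds that change, the level and the medium, and it could see no number of the calculation. The step drawn here, read from left to right, is a 1,3-dipolar cycloaddition of a nitrile sulfide to an alkene. Partner A is `O=C(c1cccc([C:6]#[N+:3][S-:8])c1)C(F)(F)F`, which bears N3, C6 and S8, and partner B is `[CH2:5]=[CH:1]C`, which bears C1 and C5. Partner A carries a trifluoroacetyl group on its aryl ring, meta to the dipole. Partner B has a methyl group on C1. C6-C5 and S8-C1 are the two bonds that form. The product, `C[C@@H]1CC(c2cccc(C(=O)C(F)(F)F)c2)=NS1`, has a five-membered ring.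

The forecaster reasoned that nitrile sulfides are short-lived and reactive dipoles, and that the intrinsic electronic barrier should be low. It reasoned that the free-energy barrier would come mainly from bringing two molecules together and freezing their rotations and translations. The forecaster inferred a value for the barrier from these two points. The forecaster reasoned that C6-C5 should be the shorter forming bond at the transition state because carbon-carbon bonding should be shorter in the product and the electrophilic dipole carbon should engage the nucleophilic terminal alkene carbon first. The forecaster thought that both forming bonds would still be long at the transition state. It inferred that the transition state would be early, since a low intrinsic barrier for an exergonic ring closure should point that way.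

Now the answer. For the energies, unless something else is named, an energy here is a free energy (low modes after Grimme, 1 atm) at ωB97M-V/def2-TZVP on geometries from B3LYP-D3(BJ)/def2-SVP in the gas phase, and a barrier is counted from the separated molecules. The step as drawn comes with a reaction energy in free energy (low modes after Grimme, 1 atm) between the separate, relaxed molecules of the two sides at ωB97M-V/def2-TZVP//B3LYP-D3(BJ)/def2-SVP in the gas phase that comes to -37.2 kcal/mol. On the way there, the path has a single stage. The saddle point has a single imaginary frequency of 326i cm-1. Of the stretching of the two forming bonds in the imaginary mode, C6-C5 makes up 75%.

The height of that saddle point comes next, starting with the electronic energy: the 13.7 kcal/mol of electronic energy to distort partner A, the 4.5 kcal/mol of electronic energy to distort partner B and the electronic interaction energy of -14.6 kcal/mol between them add up to the barrier of 3.6 kcal/mol in electronic energy above the separated molecules at B3LYP-D3(BJ)/def2-SVP in the gas phase. Of the two distortions, the electronic distortion energy of partner B at B3LYP-D3(BJ)/def2-SVP in the gas phase, 4.5 kcal/mol, is smaller than that of partner A, 13.7 kcal/mol. Continuum media enter here, still in electronic energy. Going from the gas phase to the SMD (solvation model based on density) continuum model of toluene at B3LYP-D3(BJ)/def2-SVP, in electronic energy, raises the barrier, counted from the separated molecules, by 1.8 kcal/mol. Going from the gas phase to the SMD (solvation model based on density) continuum model of acetonitrile at B3LYP-D3(BJ)/def2-SVP, in electronic energy, raises the barrier, counted from the separated molecules, by 2.6 kcal/mol.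

Back in the gas phase, the free-energy question can be answered across the functionals: the barrier in free energy (low modes after Grimme, 1 atm) above the separated molecules in the gas phase, always with the saddle point and the minima on both sides as optimised at B3LYP-D3(BJ)/def2-SVP, comes to 17.5 kcal/mol at B3LYP-D3(BJ)/def2-SVP, 21.6 kcal/mol at M06-2X/6-31G(d), 17.1 kcal/mol at PBE0-D3(BJ)/def2-SVP, 19.0 kcal/mol at PBE0-D3(BJ)/def2-TZVP and 22.2 kcal/mol at ωB97M-V/def2-TZVP. The blind forecast of 23.0 kcal/mol for the barrier in free energy (low modes after Grimme, 1 atm) above the separated molecules at ωB97M-V/def2-TZVP//B3LYP-D3(BJ)/def2-SVP in the gas phase lies 0.8 kcal/mol over the calculated value and counts as a hit.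

The geometry is the second part of the question. The product has a C6-C5 distance of 1.52 Å at the product end of the path and an S8-C1 distance of 1.87 Å. The optimised transition state has a C6-C5 distance of 2.26 Å at the transition state. The forecast of 2.20 Å for C6-C5 is 0.06 Å shorter than the calculated value and counts as a hit. For the sulfur end of the dipole, the same structure has an S8-C1 distance of 2.83 Å. The forecast of 2.60 Å for S8-C1 is 0.23 Å shorter than the calculated value.

The last part concerns how far the bonding has come at the saddle point. Here the charges are IAO charges and the bond orders are of Wiberg's kind, in the IAO basis, at B3LYP-D3(BJ)/def2-SVP. Between the two molecules, partner B has given up 0.03 e of charge at the transition state, and partner A has taken up 0.03 e of charge at the transition state. The structure shows C6-C5 with a bond order of 0.28 at the transition state and S8-C1 with a bond order of 0.22. The two bonds of the old multiple linkages stand as C6-N3 with a bond order of 2.12 and C5-C1 with a bond order of 1.67. C6-C5 stands at 28% of its change in bond order, and S8-C1 stands at 23% of its change in bond order. The two forming bonds have made 25% of their change in bond order on average, with a synchronicity of 0.90 at the transition state. The blind forecast that the transition state would be early holds: this is an early transition state.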